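The bonds to make and break, by atom label, come straight from the drawing: `Fc1ccc([N:7]=[N+:4]=[N-:5])cc1.NC(=O)[CH:6]=[CH2:2]>>NC(=O)[C@H:6]1[N:7](c2ccc(F)cc2)[N:4]=[N:5][CH2:2]1`. The step drawn here, read from left to right, is a 1,3-dipolar cycloaddition of an azide to an alkene. N7-C6 and N5-C2 are the two new bonds, and as drawn no bond breaks. N7-N4 drops to a single bond, and C6-C2 drops to a single bond.

The azide is a chain of three nitrogens, N7, N4 and N5, attached to a benzene ring through N7. The ring carries fluorine para to that attachment point. N4 has the formal positive charge, N5 has the formal negative charge, and N5 is the free end of the chain.

The other molecule is acrylamide. C6 bears the amide group and one hydrogen, and C2 is a methylene end with two hydrogens. The aryl-bearing nitrogen therefore ends up on the amide-bearing carbon, and the free end of the azide ends up on the methylene carbon.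

The product is a five-membered ring made of N7, N4, N5, C2 and C6. In it, N7 has three single bonds, to the aryl ring, N4 and C6. Neither N4 nor N5 has a formal charge, and a double bond joins them. C6 has four different substituents: the amide group, a hydrogen, N7 and C2. It is a stereocentre, drawn with one configuration.

Barriers are told in electronic energy, at B3LYP-D3(BJ)/def2-SVP; nothing was optimised in a solvent model: the gas-phase geometries are kept, and the energy in such a model is computed on them as they are; the zero of every barrier is the separated molecules. For this step a barrier of 13.5 kcal/mol in a conductor-like polarizable continuum model of acetonitrile stands beside one of 11.8 kcal/mol in the SMD (solvation model based on density) continuum model of acetonitrile: the change of model shifts the barrier by -1.7 kcal/mol. Looking at all 647 counted steps of this class, the median of the shifts is -1.4 kcal/mol, and -1.7 kcal/mol to -1.0 kcal/mol is the span of eight in ten; this step, itself counted, lies at the lower edge of that span. Where a further step of this class comes in, the class's rule gives that step's barrier in the SMD model of acetonitrile as the one in the conductor-like model of acetonitrile less 1.4 kcal/mol, in most cases within 0.4 kcal/mol, the farthest that the span runs from its median; the margin speaks of the shift alone and leaves open whether either model is right. With this step's own numbers the rule reads 13.5 kcal/mol less 1.4 kcal/mol, or 12.1 kcal/mol, while the SMD model of acetonitrile gives 11.8 kcal/mol; the two lie 0.3 kcal/mol apart, inside the margin; with nothing taken off the gap would be 1.7 kcal/mol.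

How often such an estimate holds was counted on some computed cases of the class; for further cases it may hold less often.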